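What can be trusted before any number arrives? Only the drawing, `F[C:6]([CH:3]=[CH2:1])=[CH2:7].Fc1c(F)c(F)c(C[CH:8]=[O:9])c(F)c1F>>Fc1c(F)c(F)c(C[C@@H:8]2[CH2:7][C:6](F)=[CH:3][CH2:1][O:9]2)c(F)c1F`. The fluorine sits on C6, next to the diene end C7, and the aldehyde carbon C8 carries a methylene that bears the pentafluorophenyl ring. Drawn this way, C7-C8 and C1-O9 form, C8-O9, C1-C3 and C6-C7 drop to single bonds, and C6-C3 rises to a double bond. The second member has `O=CCc1ccncc1` as its aldehyde, with a 4-pyridyl ring in that place, and the same diene, `C=CC(=C)F`. The one change lies beyond the methylene: it stands on no atom that gains a bond, only on a neighbour of C8.

What should so distant a change do to the barrier? The forecaster reasoned that the barrier should fall as the carbonyl became more electron-poor. It thought that five fluorines would draw density from C8 through the methylene by induction. It judged that the ring nitrogen of the 4-pyridyl group would withdraw less. It expected the pentafluorophenyl member to have the lower barrier, by a margin that the saturated carbon would damp.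

Unless the sentence names something else, read every energy as electronic energy at ωB97M-V/def2-TZVP on geometries from B3LYP-D3(BJ)/def2-SVP in the gas phase and every barrier as measured from the separated molecules. Each member's transition state is the exo one; the endo paths are not compared here. The blind forecast that the pentafluorophenyl member would have the lower barrier does not hold: the barrier in electronic energy above the separated molecules at ωB97M-V/def2-TZVP//B3LYP-D3(BJ)/def2-SVP in the gas phase for the 4-pyridyl member, 22.8 kcal/mol, is lower than that for the pentafluorophenyl member, 24.7 kcal/mol. As for the size of the gap, the blind forecast of 1.5 kcal/mol for the gap by which the pentafluorophenyl member would lie below the other, both barriers taken in electronic energy above the separated molecules at ωB97M-V/def2-TZVP//B3LYP-D3(BJ)/def2-SVP in the gas phase, came out 3.4 kcal/mol too large. What separates the two members, then? In the calculation, the barrier in electronic energy above the separated molecules at ωB97M-V/def2-TZVP//B3LYP-D3(BJ)/def2-SVP in the gas phase of the pentafluorophenyl member lies 1.9 kcal/mol above that of the 4-pyridyl member.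

A sceptic now wants the transition states, and one convention comes with them: by bond order is meant the Wiberg bond order in the IAO basis, at B3LYP-D3(BJ)/def2-SVP. The arm hangs on C8. The bond to ask about next is C7-C8, then C1-O9. C7-C8 is further along than C1-O9 at the transition state of the 4-pyridyl member. Do the two members part on how far their bonds have come, or on how evenly they change? The two members are about the same in the mean share of their change in bond order that the two forming bonds have made, the share of its change in bond order that C7-C8 has made, the share of its change in bond order that C1-O9 has made and the synchronicity, all at the transition state. Where on the path do these saddle points stand? The transition state is central in both members.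

Where does the step end for each member? The reaction energy in electronic energy between the separate, relaxed molecules of the two sides at ωB97M-V/def2-TZVP//B3LYP-D3(BJ)/def2-SVP in the gas phase for the 4-pyridyl member, -29.0 kcal/mol, and that for the pentafluorophenyl member, -28.9 kcal/mol, are about the same. The last question is what the level used for the geometries gives for the same two barriers. The barrier in electronic energy above the separated molecules at B3LYP-D3(BJ)/def2-SVP in the gas phase for the 4-pyridyl member, 17.2 kcal/mol, is lower than that for the pentafluorophenyl member, 19.2 kcal/mol.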